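The case is a shift of one carbon substituent between neighbouring carbons, and the drawn structures already fix what has to move. In the reactant `[H]/N=[C:1](/O)[CH2:7]/[C-:9]=[O+:8]/[H]`, C1 is the carbon of an imidic acid group: it carries a double bond to an imine nitrogen, a hydroxyl group, and a single bond to the methylene carbon C7. C7 in turn is joined to C9, which is drawn with a formal negative charge and a double bond to the protonated oxygen O8, itself drawn with a formal positive charge. C9 has only these two neighbours. In the product `[H]/N=[C:1](/O)[C:9]([OH:8])=[CH2:7]`, the imidic acid carbon is attached to C9, O8 is an ordinary hydroxyl oxygen, and C7 is a terminal methylene end.

Reading one structure against the other gives the bond changes. C1-C9 forms. C1-C7 breaks. C9-O8 drops to a single bond, and C9-C7 rises to a double bond. C1, C7 and C9 are the three atoms that exchange partners, so the transition state contains a ring of three atoms.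

Three questions remain that the drawings leave open. Where along the path does the transition state lie? How do the forming and the breaking bond stand relative to one another there? How high is the barrier?

Two conventions are needed for what comes next: bond orders are Wiberg bond orders in the IAO basis, and unless something else is named, an energy here is an electronic energy at B3LYP-D3(BJ)/def2-SVP in the gas phase, and a barrier is counted from the minimum at the reactant end of the path.

The quantities to look at near the reactant end are the distance from C1 to the bare carbon C9 and the state of the bond that still holds C1 to the methylene carbon. The calculation gives that at 5% of the stretch of the path in which the bonds change the electronic energy at B3LYP-D3(BJ)/def2-SVP in the gas phase is 7.3 kcal/mol above the minimum at the reactant end of the path, with C1-C9 at 2.08 Å (bond order 0.12), C1-C7 at 1.55 Å (0.89).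

The next thing to locate is the top of the profile. According to the calculation, the transition state lies at 42% of the stretch of the path in which the bonds change, and judged by how far the bond changes have come, the transition state is central. On the relation of the two bonds at that geometry, C1-C9 is further along than C1-C7 at the transition state. The individual markers are that C1-C9 is half changed at 39% of the stretch of the path in which the bonds change, while C1-C7 is half changed at 51% of that stretch. As to the form of the profile, the path has a single stage.

Beyond the summit, the same two contacts of C1 are the ones to inspect again, now with attention to what remains between C1 and C7. The calculation gives that at 75% of the stretch of the path in which the bonds change the electronic energy at B3LYP-D3(BJ)/def2-SVP in the gas phase is 5.4 kcal/mol above the minimum at the reactant end of the path, with C1-C9 at 1.55 Å (bond order 0.88), C1-C7 at 1.98 Å (0.20).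

The height of the summit is the remaining question. For the path itself the calculation gives a 21.9 kcal/mol barrier in electronic energy above the minimum at the reactant end of the path at B3LYP-D3(BJ)/def2-SVP in the gas phase. A single-point evaluation on the same geometries gives a 24.5 kcal/mol barrier in electronic energy above the minimum at the reactant end of the path at ωB97M-V/def2-TZVP//B3LYP-D3(BJ)/def2-SVP in the gas phase.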